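Which number should I quote as the barrier of this step, when several seem to be on offer?

Start with the drawing: `C[S@@:5]([CH2:6][C:2](Cl)=[CH2:1])=[N:3]C(=O)c1cccc(F)c1>>C[S:5][N:3](C(=O)c1cccc(F)c1)[CH2:1][C:2](Cl)=[CH2:6]`. On the left, S5 carries a methyl group and a methylene group, C6, and it is double-bonded to N3. N3 bears a benzoyl group with a fluorine on its ring. C2, next to C6, bears the chlorine, and C1 is the terminal methylene end of the double bond to C2. On the right, C1-N3 forms and C6-S5 breaks. C1-C2 drops to a single bond, and C2-C6 rises to a double bond. The step drawn here, read from left to right, is a [2,3] rearrangement of an allyl sulfilimine to an N-allyl sulfenamide.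

From the structures alone, the forecaster reasoned that the link between sulfur and nitrogen was polarized and weak. It expected a strongly favourable change on trading that link for a carbon-nitrogen bond, a sulfur-nitrogen single bond and a normal amide. The forecaster argued that the acyl group should stabilize the reactant somewhat and trim that gain. The forecaster thought that C6-S5 was a weak allylic bond. It expected the chlorine on C2 to make C1 somewhat more electrophilic toward nitrogen. It judged that the chain could reach nitrogen easily. The forecaster concluded that the barrier should be that of an easy sulfilimine rearrangement, and that the reaction should be clearly exothermic.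

Each kind of energy gives its own number for the one saddle point, so we take them in turn. The level is ωB97M-V/def2-TZVP//B3LYP-D3(BJ)/def2-SVP in the gas phase, the energies are given in electronic energy and a barrier is counted from the reactant at its lowest located minimum, unless something else is named. The calculation starts us with a barrier of 26.4 kcal/mol at ωB97M-V/def2-TZVP//B3LYP-D3(BJ)/def2-SVP in the gas phase, in electronic energy, above the reactant at its lowest located minimum. The blind forecast of 22.0 kcal/mol for the barrier in electronic energy above the reactant at its lowest located minimum at ωB97M-V/def2-TZVP//B3LYP-D3(BJ)/def2-SVP in the gas phase turned out 4.4 kcal/mol too low.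

The next term brings a barrier of 25.3 kcal/mol at ωB97M-V/def2-TZVP//B3LYP-D3(BJ)/def2-SVP in the gas phase, in electronic energy with zero-point energy, above the reactant at its lowest located minimum. The quantity after that is the heat taken up at constant pressure in passing from the reactant to the saddle point. For this quantity the step shows a barrier of 25.1 kcal/mol at ωB97M-V/def2-TZVP//B3LYP-D3(BJ)/def2-SVP in the gas phase, in enthalpy, above the reactant at its lowest located minimum. Next comes a barrier of 26.0 kcal/mol at ωB97M-V/def2-TZVP//B3LYP-D3(BJ)/def2-SVP in the gas phase, in free energy (harmonic, 1 atm), above the reactant at its lowest located minimum. The change of standard state brings a barrier of 26.0 kcal/mol at ωB97M-V/def2-TZVP//B3LYP-D3(BJ)/def2-SVP in the gas phase, in free energy (harmonic, 1 M), above the reactant at its lowest located minimum. The treatment of low modes then brings a barrier of 25.8 kcal/mol at ωB97M-V/def2-TZVP//B3LYP-D3(BJ)/def2-SVP in the gas phase, in free energy (low modes after Grimme, 1 atm), above the reactant at its lowest located minimum. With both choices made, the step has a barrier of 25.8 kcal/mol at ωB97M-V/def2-TZVP//B3LYP-D3(BJ)/def2-SVP in the gas phase, in free energy (low modes after Grimme, 1 M), above the reactant at its lowest located minimum.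

Now to where the step leads. The path shows a reaction energy of -25.5 kcal/mol at B3LYP-D3(BJ)/def2-SVP in the gas phase, in electronic energy, between the minima at the two ends of the path. The calculation reports a reaction energy of -19.6 kcal/mol at ωB97M-V/def2-TZVP//B3LYP-D3(BJ)/def2-SVP in the gas phase, in electronic energy, between the minima at the two ends of the path. The step has a reaction energy of -15.6 kcal/mol at ωB97M-V/def2-TZVP//B3LYP-D3(BJ)/def2-SVP in the gas phase, in electronic energy, between the reactant and the product, each at its lowest located minimum. The blind forecast of -24.0 kcal/mol for the reaction energy in electronic energy between the reactant and the product, each at its lowest located minimum at ωB97M-V/def2-TZVP//B3LYP-D3(BJ)/def2-SVP in the gas phase turned out 8.4 kcal/mol too low.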